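The bonds to make and break can be read from the labels in `Clc1ccc(/[CH:1]=[CH:6]/[CH2:7][N:3]=[N+:8]=[N-:5])cc1>>Clc1ccc([C@@H:1]([N:5]=[N+:8]=[N-:3])[CH:6]=[CH2:7])cc1`: N5-C1 has to form and N3-C7 has to break. As drawn, from left to right, this step is a [3,3]-sigmatropic shift of an allylic azide (Winstein rearrangement).

The reactant is built on a chain of three carbons: C1, C6 and C7. C1 and C6 are joined by a double bond, drawn trans, and each of them bears one hydrogen. C1 also carries a para-chlorophenyl group, so the alkene is attached directly to the benzene ring. C7 is a methylene group at the other end of the chain, and it carries the azide through N3. The azide is a run of three nitrogens: N3 on carbon, N8 in the middle with a formal plus charge, and N5 at the free end with a formal minus charge. The chlorine and the benzene ring are attached to the chain at C1, and none of their bonds is among those that change. No hydrogen changes place either, and no atom joins or leaves, so reactant and product are isomers.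

N5-C1 is the new bond, and N3-C7 is lost. C7-C6 rises to a double bond, and C6-C1 drops to a single bond. In the product, C1 is a secondary benzylic carbon bearing the para-chlorophenyl group, one hydrogen, N5 and C6. Those are four different groups, so C1 is a stereocentre, drawn here as one enantiomer. C6 and C7 now make up a vinyl group with a methylene end. The azide is attached through N5, with the formal minus charge on N3 at its free end.

Gas phase, electronic energies, barriers from the reactant at its lowest located minimum; the geometries come from B3LYP-D3(BJ)/def2-SVP. The barrier of this step: 25.3 kcal/mol at B3LYP-D3(BJ)/def2-SVP; 28.1 kcal/mol at ωB97M-V/def2-TZVP; the move, +2.8 kcal/mol. Eight of ten of the 46 steps of its class computed alike show a move between +2.3 kcal/mol and +3.3 kcal/mol, with a median of +2.6 kcal/mol: this step lies inside that span. What to allow for on a next step of this class computed alike: 0.7 kcal/mol around the barrier at B3LYP-D3(BJ)/def2-SVP with the class's median added, as in eight of ten or more of these steps. For this step the sum is 27.9 kcal/mol and the barrier at ωB97M-V/def2-TZVP 28.1 kcal/mol: 0.2 kcal/mol apart, within the allowance; without the median added the miss is 2.8 kcal/mol; this step is one of the 46 steps counted.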